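What can be said of this step from the drawing alone? The reactant `C=[C:9]=[C:8]([OH:1])[CH:7]=[C:6]=[NH:5]` carries a hydroxyl group, O1, on C8. On one side C8 is doubly bonded to C9, which is itself doubly bonded to a terminal methylene carbon. On the other side C8 is joined to C7, a carbon with one hydrogen, and C7 is doubly bonded to C6, which is doubly bonded to the nitrogen N5 with its hydrogen. The product is `[H]/[N:5]=[C:6](\[OH:1])[CH:7]=[C:8]=[C:9]=C`. There the hydroxyl group sits on C6. So C6-O1 forms and O1-C8 breaks, and no hydrogen changes its place. C6-C7 drops to a single bond, and C7-C8 rises to a double bond. At the transition state O1, C8, C7 and C6 make up a ring of four atoms.

What would one expect of such a shift? The forecaster reasoned that the lone pairs on O1 should readily attack C6. It thought that the old bond at C8 would not leave on its own, so the new bond should develop as the old one weakens. The forecaster pictured the oxygen bridging the two carbons in the four-atom ring and expected this geometry to be costly, though eased by an in-plane lone pair of the oxygen. It judged the two sides of the reaction to be close to balanced in energy, so the two carbon-oxygen bonds should change together, the transition state should be central, and the path should run as one continuous stage.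

Each of these points has to be checked against a number, and the numbers need their conventions stated. On energies: energies are given in electronic energy at B3LYP-D3(BJ)/def2-SVP in the gas phase, unless something else is named, and a barrier is counted from the minimum at the reactant end of the path. On the electronic measures: the charges are IAO charges and the bond orders are of Wiberg's kind, in the IAO basis.

Where do the oxygen and its two carbons stand at the start of the stretch that matters? In the calculation, 1% into the stretch of the path in which the bonds change, the electronic energy at B3LYP-D3(BJ)/def2-SVP in the gas phase stands at 13.6 kcal/mol above the minimum at the reactant end of the path; C6-O1 is 2.31 Å long (bond order 0.03), O1-C8 is 1.41 Å long (0.96).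

The next thing to know is the height of the top. The path's own level gives a barrier of 53.6 kcal/mol in electronic energy above the minimum at the reactant end of the path at B3LYP-D3(BJ)/def2-SVP in the gas phase. A second level, on the same geometries, gives a barrier of 56.1 kcal/mol in electronic energy above the minimum at the reactant end of the path at ωB97M-V/def2-TZVP//B3LYP-D3(BJ)/def2-SVP in the gas phase. Set against the path's own value, the blind forecast of 36.0 kcal/mol for the barrier in electronic energy above the minimum at the reactant end of the path at B3LYP-D3(BJ)/def2-SVP in the gas phase lies 17.6 kcal/mol under the calculated value.

Where on the path does that top lie? The transition state comes at 55% of the stretch of the path in which the bonds change. As to its position, the blind forecast that the transition state would be central holds: judged by how far the bond changes have come, the transition state is central.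

Beyond the top, what is there to look at? Again the two distances from O1, one to C6 and one to C8, and the bond orders that go with them. The computed path shows that 77% into the stretch of the path in which the bonds change, the electronic energy at B3LYP-D3(BJ)/def2-SVP in the gas phase stands at 34.8 kcal/mol above the minimum at the reactant end of the path; C6-O1 is 1.49 Å long (bond order 0.87), O1-C8 is 2.04 Å long (0.12).

Does either carbon-oxygen bond move apart from the other? Two markers speak to this: C6-O1 reaches half of its change at 50% of the stretch of the path in which the bonds change, and O1-C8 reaches half of its change at 56% of that stretch. On the sequence of the two bonds: the blind forecast that the two bonds would change together along the path has the numbers leaning against it: they put C6-O1 ahead of O1-C8, though not by enough on every measure for a firm call.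

One question remains, whether the path pauses anywhere between its ends. The forecast that the path would run in one stage holds: along the path the bonds change in one stage.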